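In `[BH3-:4][NH2+:3]c1ccc(C)cc1`, N3 carries a para-methylphenyl ring, the boron B4, the hydrogen H3 and one further hydrogen. B4 carries H4 and two further hydrogens. N3 bears a formal positive charge and B4 a formal negative one. The partner `O=[C:5]=[O:8]` has C5 between two oxygens, one of them O8. Drawn as a whole, the step is `Cc1ccc([NH2+:3][BH3-:4])cc1.O=[C:5]=[O:8]>>Cc1ccc([NH:3][BH2:4])cc1.O=[CH:5][OH:8]`. As drawn, from left to right, this step is a transfer of two hydrogens from an amine borane to carbon dioxide. In this drawing H3-O8 and H4-C5 form, H3-N3 and B4-H4 break, and C5-O8 drops to a single bond.

The forecaster reasoned that carbon dioxide was a poor hydride acceptor until it bent. It thought the reacting atoms should reach a tight cyclic geometry with two hydrogens partly transferred. The forecaster judged that these two demands would set the height of the barrier. It reasoned that losing the hydrogen pair from the amine borane would release energy, and it judged the conversion of carbon dioxide into formic acid close to thermoneutral. The forecaster concluded that the step should end below the complex of the partners.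

What follows is electronic energy at ωB97M-V/def2-TZVP on geometries from B3LYP-D3(BJ)/def2-SVP in the gas phase wherever nothing else is named, with each barrier counted from the complex of the two partners. The climb to the saddle point comes out as a barrier in electronic energy above the complex of the two partners at ωB97M-V/def2-TZVP//B3LYP-D3(BJ)/def2-SVP in the gas phase that comes to 26.8 kcal/mol. On its height, the blind forecast of 29.0 kcal/mol for the barrier in electronic energy above the complex of the two partners at ωB97M-V/def2-TZVP//B3LYP-D3(BJ)/def2-SVP in the gas phase came out 2.2 kcal/mol too high.

The same saddle point carries other numbers once vibrations are counted. Zero-point energy is the first correction, and with it comes a barrier in electronic energy with zero-point energy above the complex of the two partners at ωB97M-V/def2-TZVP//B3LYP-D3(BJ)/def2-SVP in the gas phase that comes to 24.4 kcal/mol. Thermal terms enter next, and the saddle point then shows a barrier in enthalpy above the complex of the two partners at ωB97M-V/def2-TZVP//B3LYP-D3(BJ)/def2-SVP in the gas phase that comes to 23.4 kcal/mol. The harmonic treatment of entropy leads on to a barrier in free energy (harmonic, 1 atm) above the complex of the two partners at ωB97M-V/def2-TZVP//B3LYP-D3(BJ)/def2-SVP in the gas phase that comes to 26.0 kcal/mol. At the geometry level itself, going from electronic energy to free energy (harmonic, 1 atm) at B3LYP-D3(BJ)/def2-SVP in the gas phase moves the barrier, counted from the complex of the two partners, by 0.8 kcal/mol, which counts as about the same.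

The treatment of low modes after Grimme gives each vibration an entropy between that of a harmonic oscillator and that of a free rotor, the softer the vibration the closer to the rotor, while zero-point energy and enthalpy stay harmonic. That treatment brings a barrier in free energy (low modes after Grimme, 1 atm) above the complex of the two partners at ωB97M-V/def2-TZVP//B3LYP-D3(BJ)/def2-SVP in the gas phase that comes to 25.6 kcal/mol.

The standard state is the remaining setting. Changing it in the harmonic treatment brings a barrier in free energy (harmonic, 1 M) above the complex of the two partners at ωB97M-V/def2-TZVP//B3LYP-D3(BJ)/def2-SVP in the gas phase that comes to 26.0 kcal/mol. Changing it under the treatment after Grimme brings a barrier in free energy (low modes after Grimme, 1 M) above the complex of the two partners at ωB97M-V/def2-TZVP//B3LYP-D3(BJ)/def2-SVP in the gas phase that comes to 25.6 kcal/mol.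

The path then ends at the product minimum. The calculation finds a reaction energy of -1.1 kcal/mol in electronic energy between the minima at the two ends of the path at B3LYP-D3(BJ)/def2-SVP in the gas phase. The step has a reaction energy of -0.6 kcal/mol in electronic energy between the minima at the two ends of the path at ωB97M-V/def2-TZVP//B3LYP-D3(BJ)/def2-SVP in the gas phase. The blind forecast of -4.0 kcal/mol for the reaction energy in electronic energy between the minima at the two ends of the path at ωB97M-V/def2-TZVP//B3LYP-D3(BJ)/def2-SVP in the gas phase came out 3.4 kcal/mol too low.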